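`O=[S:7]1(=O)[CH2:10][CH:8]=[CH:4][C:1](c2ccc(Cl)cc2)=[CH:2][CH2:5]1`

The sulfur S7 of `O=[S:7]1(=O)[CH2:10][CH:8]=[CH:4][C:1](c2ccc(Cl)cc2)=[CH:2][CH2:5]1` carries two oxygens and sits in a seven-membered ring between two methylene carbons, C10 and C5. The atom C10 is bonded to C8, which is double-bonded to C4; the atom C5 is bonded to C2, which is double-bonded to C1. C1 also bears the chlorophenyl group, and its bond to C4 closes the ring. The step is drawn as `O=[S:7]1(=O)[CH2:10][CH:8]=[CH:4][C:1](c2ccc(Cl)cc2)=[CH:2][CH2:5]1>>O=[S:7]=O.Clc1ccc(/[C:1](=[CH:4]/[CH:8]=[CH2:10])[CH:2]=[CH2:5])cc1`. As drawn, from left to right, this step is a cheletropic loss of sulfur dioxide from a 2,7-dihydrothiepine 1,1-dioxide to a hexa-1,3,5-triene whose middle double bond is cis along the chain. As drawn, C10-S7 and C5-S7 break and sulfur leaves with its two oxygens. C10-C8, C4-C1 and C2-C5 rise to double bonds, while C8-C4 and C1-C2 drop to single bonds.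

From these structures the forecaster reasoned that the flexible ring could reach the twisted arrangement that the departure of sulfur needs. It thought that the chlorophenyl group on C1 would stabilise the developing conjugation in the transition state and bring the barrier down. The forecaster mistakenly judged that two carbon-sulfur single bonds would be traded for two carbon-carbon pi bonds, though the net gain from diene to triene is only one pi bond. It reasoned that the product triene would be conjugated end to end and further stabilised by the aryl group. The forecaster concluded that the electronic energy change should be close to neutral and slightly uphill.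

How high the step stands is the next question. Energies are given in electronic energy at ωB97M-V/def2-TZVP//B3LYP-D3(BJ)/def2-SVP in the gas phase, unless something else is named, and a barrier is counted from the reactant at its lowest located minimum. The step has a 40.1 kcal/mol barrier in electronic energy above the reactant at its lowest located minimum at ωB97M-V/def2-TZVP//B3LYP-D3(BJ)/def2-SVP in the gas phase. The blind forecast of 30.0 kcal/mol for the barrier in electronic energy above the reactant at its lowest located minimum at ωB97M-V/def2-TZVP//B3LYP-D3(BJ)/def2-SVP in the gas phase was 10.1 kcal/mol too low.

The same saddle point can be put to other levels. With the saddle point and the minima on both sides kept as optimised at B3LYP-D3(BJ)/def2-SVP, the barrier in electronic energy above the reactant at its lowest located minimum in the gas phase comes to 23.3 kcal/mol at B3LYP-D3(BJ)/def2-SVP, 24.0 kcal/mol at B3LYP/6-31G(d), 36.9 kcal/mol at PBE0-D3(BJ)/def2-TZVP, 33.7 kcal/mol at ωB97X-D/def2-SVP and 40.1 kcal/mol at ωB97M-V/def2-TZVP. Each of these can then be set against the level of the geometry itself. Going from B3LYP-D3(BJ)/def2-SVP to B3LYP/6-31G(d)//B3LYP-D3(BJ)/def2-SVP, in electronic energy in the gas phase, moves the barrier, counted from the reactant at its lowest located minimum, by 0.7 kcal/mol, which counts as about the same. Against that same starting level, going from B3LYP-D3(BJ)/def2-SVP to PBE0-D3(BJ)/def2-TZVP//B3LYP-D3(BJ)/def2-SVP, in electronic energy in the gas phase, raises the barrier, counted from the reactant at its lowest located minimum, by 13.6 kcal/mol. A third comparison has the same form: going from B3LYP-D3(BJ)/def2-SVP to ωB97X-D/def2-SVP//B3LYP-D3(BJ)/def2-SVP, in electronic energy in the gas phase, raises the barrier, counted from the reactant at its lowest located minimum, by 10.4 kcal/mol.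

The medium is the last thing varied. Going from the gas phase to a conductor-like polarizable continuum model of acetonitrile at B3LYP-D3(BJ)/def2-SVP, in electronic energy, moves the barrier, counted from the reactant at its lowest located minimum, by 0.6 kcal/mol, which counts as about the same. With the second model of that solvent, going from the gas phase to the SMD (solvation model based on density) continuum model of acetonitrile at B3LYP-D3(BJ)/def2-SVP, in electronic energy, moves the barrier, counted from the reactant at its lowest located minimum, by 0.7 kcal/mol, which counts as about the same. For a second solvent, going from the gas phase to a conductor-like polarizable continuum model of toluene at B3LYP-D3(BJ)/def2-SVP, in electronic energy, moves the barrier, counted from the reactant at its lowest located minimum, by 0.4 kcal/mol, which counts as about the same. Its second model completes the set: going from the gas phase to the SMD (solvation model based on density) continuum model of toluene at B3LYP-D3(BJ)/def2-SVP, in electronic energy, moves the barrier, counted from the reactant at its lowest located minimum, by 0.4 kcal/mol, which counts as about the same.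

Where the step leads remains to be said. The path closes with a reaction energy in electronic energy between the minima at the two ends of the path at ωB97M-V/def2-TZVP//B3LYP-D3(BJ)/def2-SVP in the gas phase that comes to 16.6 kcal/mol. The same path carries a reaction energy in electronic energy between the minima at the two ends of the path at B3LYP-D3(BJ)/def2-SVP in the gas phase that comes to 4.1 kcal/mol. The separated molecules give a reaction energy in electronic energy between the separate, relaxed molecules of the two sides at ωB97M-V/def2-TZVP//B3LYP-D3(BJ)/def2-SVP in the gas phase that comes to 21.5 kcal/mol. The blind forecast of 4.0 kcal/mol for the reaction energy in electronic energy between the separate, relaxed molecules of the two sides at ωB97M-V/def2-TZVP//B3LYP-D3(BJ)/def2-SVP in the gas phase was 17.5 kcal/mol too low.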